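`N#CC[N:7]=[N+:1]=[N-:2].C[C:8](C)=[CH2:6]>>C[C:8]1(C)[N:7](CC#N)[N:1]=[N:2][CH2:6]1`

`N#CC[N:7]=[N+:1]=[N-:2].CC(=O)[C:8](C)=[CH2:6]>>CC(=O)[C@:8]1(C)[N:7](CC#N)[N:1]=[N:2][CH2:6]1`

The two reactions shown share their class: either one, taken from left to right as drawn, is a 1,3-dipolar cycloaddition of an azide to an alkene.

One group separates the two reactions: on C8 the methyl member carries a methyl group where the acetyl member carries an acetyl group. On the left-hand side of each reaction stand two molecules. One, common to both members, is an azide, its chain N7, N1, N2 attached through N7 to a cyanomethyl group. The other is an alkene whose double bond C8-C6 ends in an unsubstituted methylene carbon, C6, while C8 bears a methyl group in addition to the group that varies. On the right-hand side of each reaction stands one molecule, with a five-membered ring of N7, N1, N2, C6 and C8. That ring holds two bonds that the left-hand side lacks, N7-C8 and N2-C6. C8-C6 drops to a single bond, N7-N1 drops to a single bond, and the formal charges on N1 and N2 are gone. As drawn, no pair of atoms bonded on the left-hand side is parted on the right-hand side. The varied group sits directly on an atom whose bonds change: on the left-hand side on the alkene carbon C8, on the right-hand side on the ring carbon C8, bonded to N7 and C6.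

Right-hand side less left-hand side, taken between the separate, relaxed molecules of the two sides: that is either member's reaction energy; the reaction energies compared are electronic ones, for the gas phase; the structures of reactants and products were optimised once, at B3LYP-D3(BJ)/def2-SVP, and both levels use them; a difference of 1.0 kcal/mol or less is too close to call; above that, the lower reaction energy is the more negative or less positive one.

At M06-2X/def2-TZVP the reaction energy of the methyl member is -29.8 kcal/mol and that of the acetyl member -27.6 kcal/mol, so that the methyl member lies 2.2 kcal/mol lower.

At ωB97M-V/def2-TZVP the methyl member shows a reaction energy of -32.7 kcal/mol, the acetyl member one of -30.9 kcal/mol; the two differ by 1.8 kcal/mol, with the methyl member the lower.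

The acetyl member's reaction energy less the methyl member's equals the energy of an exchange on paper, in which the acetyl member's reaction runs forwards and the methyl member's backwards.

As the level changes, the methyl member's reaction energy shifts by -2.9 kcal/mol, the acetyl member's by -3.3 kcal/mol; with its sign, the difference is +2.2 kcal/mol before and +1.8 kcal/mol after the change, 0.4 kcal/mol apart.

For this class the count runs over 490 pairs, which draw on 505 reactions: the median sizes are 3.4 kcal/mol for the shift of a reaction energy and 0.2 kcal/mol for the change of a difference; in eight pairs out of ten the change stays at 0.4 kcal/mol or less; ranking is possible at M06-2X/def2-TZVP for 333 pairs: at ωB97M-V/def2-TZVP the ranking comes out the same in 317, opposite in none, too close to call in 16; that count includes this pair.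

Looking ahead to the next pair of this class, take the difference at ωB97M-V/def2-TZVP to be its value at M06-2X/def2-TZVP: within 0.4 kcal/mol of that value eight times out of ten; the ranking is kept in 317 of 333 ranked pairs; one reaction energy alone shifts by 3.4 kcal/mol in the median, at least double the 0.2 kcal/mol of a difference; the 0.4 kcal/mol reflects how the differences scatter, not how accurate either level is.

Held against that rule, this pair's difference changes by 0.4 kcal/mol, within the rule's 0.4 kcal/mol; the methyl member stays the lower member, at M06-2X/def2-TZVP and at ωB97M-V/def2-TZVP.

How often such an estimate holds was counted on some computed cases of the class; for further cases it may hold less often.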